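Which bonds does `C[C:5]([CH3:10])=[CH:9][N-:2][N+:6]#[C:3]c1cc(F)cc(F)c1>>C[C:5](=[CH2:10])/[CH:9]=[N:2]\[N:6]=[CH:3]\c1cc(F)cc(F)c1` have to make and break, and what margin do I keep on a further step of this kind?

The bond to make is H10-C3, and the bond to break is H10-C10. The step drawn here, read from left to right, is a [1,6] shift of hydrogen from a methyl group, cis to the dipole on the far carbon of the vinyl group, to the nitrile carbon of an N-vinyl nitrile imine, giving an azine. This shift is one of two rival steps of this nitrile imine, and this calculation does not show it to beat the other, ring closure to a 4H-pyrazole.

Let us take the left side atom by atom. The reactant is the nitrile imine, neutral overall, with a formal negative charge on N2 and a formal positive charge on N6. N6 is drawn with a triple bond to C3, and C3 carries a phenyl ring with two fluorine atoms, both meta to the ring carbon bonded to C3. At the other end of the dipole, N2 is bonded to C9, a carbon with one hydrogen, and C9 has a double bond to C5. C5 bears two methyl groups: C10 is the carbon of the one that holds H10, and the other methyl carbon carries no label.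

Now the right side. The product is the azine, and it has no formal charges. H10 passes from C10 to C3, which now carries the former H10 and the fluorinated ring, and N6-C3 is drawn as a double bond. C9-N2 rises to a double bond. C5-C9 drops to a single bond. C10-C5 rises to a double bond, and C10 is now a methylene end with two hydrogens. The product is drawn with C5 and N6 cis across C9-N2, and with N2 and the fluorinated ring trans across N6-C3.

The geometries come from B3LYP-D3(BJ)/def2-SVP and stay the same at both levels; electronic energies in the gas phase are used throughout; each reaction energy is taken between the reactant and the product, each at its lowest located minimum. The reaction energy of this step is -20.5 kcal/mol at B3LYP-D3(BJ)/def2-SVP, -27.4 kcal/mol at ωB97M-V/def2-TZVP; that is a shift of -6.9 kcal/mol. Within the class, over 99 counted steps, the median shift is -7.2 kcal/mol and eight of ten fall between -8.6 kcal/mol and -5.9 kcal/mol; among those counted, this step lies inside that span. Given a further step of the class, the class's rule gives that step's reaction energy at ωB97M-V/def2-TZVP as the one at B3LYP-D3(BJ)/def2-SVP less 7.2 kcal/mol; 1.4 kcal/mol is the margin (how far that span reaches from its median); that margin is on the change of level alone. This step by the rule: -20.5 kcal/mol less 7.2 kcal/mol comes to -27.7 kcal/mol; the calculation at ωB97M-V/def2-TZVP has -27.4 kcal/mol, a gap of 0.3 kcal/mol, inside the margin; taken over unchanged, the value at B3LYP-D3(BJ)/def2-SVP would lie 6.9 kcal/mol from the one at ωB97M-V/def2-TZVP.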